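`[CH:6]#[N+:9][S-:4].C/[CH:2]=[N:3]/c1ccc(Cl)cc1>>C[C@@H:2]1[S:4][N:9]=[CH:6][N:3]1c1ccc(Cl)cc1`

`N#CC[C:6]#[N+:9][S-:4].C/[CH:2]=[N:3]/c1ccc(Cl)cc1>>C[C@@H:2]1[S:4][N:9]=[C:6](CC#N)[N:3]1c1ccc(Cl)cc1`

The pair shown is made of two reactions of a single class: each time, from left to right as drawn, a 1,3-dipolar cycloaddition of a nitrile sulfide to an imine.

Same in both, the hydrogen member and the cyanomethyl member: the imine on the left-hand side, with C2 carrying a methyl group and a hydrogen, N3 carrying a para-chlorophenyl ring, and a double bond N3-C2 between them. Its partner on the left-hand side is the nitrile sulfide, an open chain of C6, N9 and S4, drawn with a triple bond C6-N9, a formal plus on N9 and a formal minus on S4. The right-hand side of each reaction is one neutral molecule, a five-membered ring of one sulfur, two nitrogens and two carbons. Around the ring as drawn: C2, S4, N9, C6, N3, and back to C2. Two bonds form: C6-N3 forms, and S4-C2 forms. N3-C2 drops to a single bond. C6-N9 drops to a double bond, the one double bond of the ring. No bond between two atoms is gone as drawn; the formal charges on N9 and S4 are gone. C2 is now a stereocentre, drawn as one configuration. The changed group is on C6, an atom whose bonds change, on both sides: the carbon end of the chain on the left-hand side, the ring carbon between N9 and N3 on the right-hand side. In the hydrogen member it is a hydrogen; in the cyanomethyl member it is a methylene carbon bearing a cyano group, which puts the cyano group one carbon away from C6.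

The structures of reactants and products were optimised once, in the gas phase, and both media use them; the reaction energies compared are electronic ones, from the single level B3LYP-D3(BJ)/def2-SVP; for both members the reaction energy is taken between the separate, relaxed molecules of the two sides, right-hand side less left-hand side; a difference of 1.0 kcal/mol or less is too close to call; above that, the lower reaction energy is the more negative or less positive one.

In the gas phase, -44.0 kcal/mol is computed as the reaction energy of the hydrogen member, -46.9 kcal/mol as that of the cyanomethyl member; the two differ by 2.9 kcal/mol, with the cyanomethyl member the lower.

Taken in a conductor-like polarizable continuum model of toluene, the reaction energy is -42.9 kcal/mol in the hydrogen member's case and -44.8 kcal/mol in the cyanomethyl member's: the cyanomethyl member is lower in reaction energy by 1.9 kcal/mol.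

The difference, the cyanomethyl member's reaction energy less the hydrogen member's, is what a formal exchange would cost or give: the cyanomethyl member's reaction forwards together with the hydrogen member's backwards.

Putting the conductor-like model of toluene in place of the gas phase shifts the hydrogen member's reaction energy by +1.1 kcal/mol and the cyanomethyl member's by +2.1 kcal/mol; the difference reads -2.9 kcal/mol in the gas phase and -1.9 kcal/mol in the conductor-like model of toluene and so changes by 1.0 kcal/mol.

In this class, where 71 pairs of 58 reactions are counted, by size, reaction energies shift by 1.3 kcal/mol in the median and differences change by 0.9 kcal/mol; eight in ten differences change by no more than 1.2 kcal/mol; a lower member can be named in the gas phase in 54 pairs: in the conductor-like model of toluene the same member is lower in 52, the other in 1, and the call is too close in 1; this pair was itself counted for the class.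

If a further pair from the class is to be judged, the difference in the gas phase serves as the estimate in the conductor-like model of toluene, to within 1.2 kcal/mol eight times out of ten; the lower member stays the lower in 52 of 54 pairs that can be ranked; single reaction energies are shifted more, but less than twice as much: 1.3 kcal/mol against 0.9 kcal/mol in the median; what is measured is the change of medium, not the error of the continuum model.

In this pair the difference changes by 1.0 kcal/mol, within the rule's 1.2 kcal/mol; the ranking is the same both times: the cyanomethyl member lies lower in the gas phase and in the conductor-like model of toluene.

How often such an estimate holds was counted on some computed cases of the class; for further cases it may hold less often.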